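Start with what the drawing tells you. In the nitrone `CC/[CH:7]=[N+:3](/C)[O-:9]`, C7 carries an ethyl group and N3 carries a methyl group, and O9 sits on N3. The alkene `C/[CH:2]=[CH:1]\C(F)(F)F` has a methyl group on C2 and a trifluoromethyl group directly on C1. The alkene `C/[CH:2]=[CH:1]\CC#N` has the same methyl group on C2, but its C1 bears a cyanomethyl group, with a methylene between C1 and the cyano group. Both alkenes are drawn cis, and the nitrone is the same in both reactions. The two reactions as drawn are `CC/[CH:7]=[N+:3](/C)[O-:9].C/[CH:2]=[CH:1]\C(F)(F)F>>CC[C@@H:7]1[N:3](C)[O:9][C@@H:2](C)[C@H:1]1C(F)(F)F` and `CC/[CH:7]=[N+:3](/C)[O-:9].C/[CH:2]=[CH:1]\CC#N>>CC[C@H:7]1[N:3](C)[O:9][C@H:2](C)[C@@H:1]1CC#N`. Two new bonds form, C7-C1 and O9-C2, and the product is a ring of five atoms. C7-N3 drops to a single bond, and C1-C2 drops to a single bond. The one change therefore stands on C1, an atom that gains a bond.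

The forecaster reasoned that a nitrone's barrier would fall as the alkene became poorer in electrons. It expected the trifluoromethyl group, attached directly to the double bond, to lower the alkene's empty orbital strongly. The forecaster thought the methylene would insulate the cyano group and leave that alkene a sluggish partner. The forecaster judged that an imperfect match of orientation would give back part of the trifluoromethyl gain. It concluded that the trifluoromethyl member would have the lower barrier, and it guessed a size for the gap.

The setting, unless another is named: electronic energy, ωB97M-V/def2-TZVP//B3LYP-D3(BJ)/def2-SVP, the gas phase, with a barrier measured from the separated molecules. Each member's transition state is the endo one; the exo paths are not compared here. The blind forecast that the trifluoromethyl member would have the lower barrier holds: the barrier in electronic energy above the separated molecules at ωB97M-V/def2-TZVP//B3LYP-D3(BJ)/def2-SVP in the gas phase for the trifluoromethyl member, 10.9 kcal/mol, is lower than that for the cyanomethyl member, 14.0 kcal/mol. On the size of the gap, the blind forecast of 2.0 kcal/mol for the gap by which the trifluoromethyl member would lie below the other, both barriers taken in electronic energy above the separated molecules at ωB97M-V/def2-TZVP//B3LYP-D3(BJ)/def2-SVP in the gas phase, came out 1.1 kcal/mol too small, which counts as a hit. In the calculation, the barrier in electronic energy above the separated molecules at ωB97M-V/def2-TZVP//B3LYP-D3(BJ)/def2-SVP in the gas phase of the cyanomethyl member lies 3.1 kcal/mol above that of the trifluoromethyl member.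

The change was made at C1. The next place to look is that carbon at the transition state. Charges are IAO charges and bond orders are Wiberg bond orders in the IAO basis, at B3LYP-D3(BJ)/def2-SVP. At C1, the charge on C1 at the transition state of the trifluoromethyl member, -0.27 e, is more negative than that at the transition state of the cyanomethyl member, -0.19 e. Across the alkene, on the carbon that O9 attacks, the charge on C2 at the transition state of the cyanomethyl member, -0.06 e, is more negative than that at the transition state of the trifluoromethyl member, -0.03 e.

Now the two new bonds. At the transition state of the trifluoromethyl member, O9-C2 and C7-C1 are about equally far along. The two members are about the same in the mean share of their change in bond order that the two forming bonds have made, the charge on C7, the charge on O9 and the synchronicity, all at the transition state.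

At the product end of the step, the reaction energy in electronic energy between the separate, relaxed molecules of the two sides at ωB97M-V/def2-TZVP//B3LYP-D3(BJ)/def2-SVP in the gas phase for the trifluoromethyl member, -36.4 kcal/mol, is lower than that for the cyanomethyl member, -34.3 kcal/mol. Back at the barrier, the barrier in electronic energy above the separated molecules at B3LYP-D3(BJ)/def2-SVP in the gas phase for the trifluoromethyl member, 4.6 kcal/mol, is lower than that for the cyanomethyl member, 8.7 kcal/mol.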